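Student: When the nitro group of `COC(=O)[N+:2](=[O:3])[O-:5]` adds across the triple bond of `C[C:4]#[C:6]C`, what happens to the bonds along the way?

Tutor: Let's begin with the drawings. In `COC(=O)[N+:2](=[O:3])[O-:5]`, nitrogen N2 carries three neighbours: the ester group, through its carbonyl carbon, and the two oxygens O3 and O5. As drawn, O3 is double-bonded to N2, while O5 is single-bonded and carries a negative formal charge, with the positive one on N2. In `C[C:4]#[C:6]C`, the triple bond joins C4 and C6, and each of these carbons carries one methyl group.

Now the product, `COC(=O)[N:2]1[O:3][C:4](C)=[C:6](C)[O:5]1`. It has a ring of five atoms, running N2, O3, C4, C6, O5 and back to N2. The ester group stays on N2, and the methyl groups stay on C4 and C6. Two bonds form, O3-C4 and O5-C6. O3-N2 drops to a single bond. C4-C6 is a triple bond in the reactant and a double bond in the product. The drawn product has no formal charges.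

That leaves three questions for the path. Where in the stretch of bond change does the transition state lie? How high is the barrier? And do O3-C4 and O5-C6 change together or one after the other?

For the numbers, what follows is electronic energy at B3LYP-D3(BJ)/def2-SVP in the gas phase wherever nothing else is named, with each barrier counted from the complex of the two partners. Also, by bond order is meant the Wiberg bond order in the IAO basis, by charge the IAO charge.

Now walk along the path from the reactant end, keeping your eye on the two distances between oxygen and carbon. At 5% of the stretch of the path in which the bonds change the electronic energy at B3LYP-D3(BJ)/def2-SVP in the gas phase is 16.1 kcal/mol above the complex of the two partners, with O3-C4 at 2.42 Å (bond order 0.06), O5-C6 at 2.43 Å (0.06).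

Next, go on to the saddle point, which answers the first question. In the calculation, the transition state comes at 48% of the stretch of the path in which the bonds change. Judged by how far the bond changes have come, the transition state is early.

The climb to this saddle point comes out as a 29.4 kcal/mol barrier in electronic energy above the complex of the two partners at B3LYP-D3(BJ)/def2-SVP in the gas phase, and beside it stands a 32.8 kcal/mol barrier in electronic energy above the complex of the two partners at ωB97M-V/def2-TZVP//B3LYP-D3(BJ)/def2-SVP in the gas phase.

Past the saddle point, look again at the same two distances and their bond orders, now on the product side. At 74% of the stretch of the path in which the bonds change the electronic energy at B3LYP-D3(BJ)/def2-SVP in the gas phase is 16.8 kcal/mol above the complex of the two partners, with O3-C4 at 1.72 Å (bond order 0.73), O5-C6 at 1.74 Å (0.72).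

Your last question was the order of the two new bonds, and the calculation settles it: along the path O3-C4 and O5-C6 change together.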